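`CN(C)C(=O)[C:5]1=[CH:4][C@@H:9](C)[C:2](=[O:6])[CH2:3]1`

Keep your eye on C9-C2 and C3-C2 as you read this reaction: `CN(C)C(=O)[C:5]1=[CH:4][C@@H:9](C)[C:2](=[O:6])[CH2:3]1>>CN(C)C(=O)[C:5](/[CH:4]=[CH:9]\C)=[CH2:3].[C-:2]#[O+:6]`. As drawn, from left to right, this step is a cheletropic loss of carbon monoxide from a cyclic ketone to a diene.

What is the molecule on the left? It is a five-membered ring of C5, C4, C9, C2 and C3, with the ketone at C2, whose oxygen is O6, and a double bond between C4 and C5. What sits at the reacting atoms? C5 carries the dimethylamide group, C4 one hydrogen, C9 a methyl group and one hydrogen, and C3 two hydrogens. C9 is drawn with a defined configuration on the left. And on the right? You find two molecules: an open-chain diene with the carbon chain C3, C5, C4, C9, and carbon monoxide, made of C2 and O6. What is gone? C9-C2 breaks and C3-C2 breaks, and C2 leaves the ring with O6. What is new? No pair of atoms is newly joined. C9-C4 rises to a double bond, C5-C3 rises to a double bond, and C4-C5 drops to a single bond. C2-O6, double in the ketone, is triple in carbon monoxide, drawn with a formal negative charge on C2 and a formal positive charge on O6.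

The geometries come from B3LYP-D3(BJ)/def2-SVP and stay the same at both levels; all energies are electronic energies in the gas phase; by reaction energy is meant the difference between the separate, relaxed molecules of the two sides. This step's reaction energy is 28.6 kcal/mol at B3LYP/def2-SVP and 30.2 kcal/mol at B3LYP-D3(BJ)/def2-SVP: the reaction energy shifts by +1.6 kcal/mol. Within the class, over 454 counted steps, the median shift is +3.7 kcal/mol and eight of ten fall between +2.7 kcal/mol and +4.2 kcal/mol; this step, one of those counted, lies under that span. As to a further step of the class, add 3.7 kcal/mol to its reaction energy at B3LYP/def2-SVP to estimate the one at B3LYP-D3(BJ)/def2-SVP; 1.0 kcal/mol is the margin (how far that span reaches from its median); the margin is on the shift between the two levels alone, not on how accurate either level is. This step by the rule: 28.6 kcal/mol plus 3.7 kcal/mol comes to 32.3 kcal/mol, against 30.2 kcal/mol at B3LYP-D3(BJ)/def2-SVP; the difference, 2.1 kcal/mol, is outside the margin. B3LYP-D3(BJ)/def2-SVP puts this step's reaction energy too high: on the same geometries ωB97M-V/def2-TZVP gives +25.4 kcal/mol.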